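`[CH:6]#[N+:8][CH2-:5].C/[N:7]=[CH:4]/CCC#N>>C[N:7]1[CH2:5][N:8]=[CH:6][C@@H:4]1CCC#N`

`[CH:6]#[N+:8][CH2-:5].C/[N:7]=[CH:4]/CC(F)(F)F>>C[N:7]1[CH2:5][N:8]=[CH:6][C@@H:4]1CC(F)(F)F`

The pair shown is made of two reactions of a single class: each time, from left to right as drawn, a 1,3-dipolar cycloaddition of a nitrile ylide to an imine.

One group separates the two structures: the cyanomethyl member carries a cyanomethyl group where the trifluoromethyl member carries a trifluoromethyl group. In each member the left-hand side holds two separate molecules. One is the same nitrile ylide in both, a chain of C6, N8 and C5 with a triple bond at C6, a formal positive charge on N8 and a formal negative charge on C5. The other is an imine, in which N7 bears a methyl group and is double-bonded to C4. The right-hand side is a single molecule, built on a five-membered ring of N7, C5, N8, C6 and C4. Two bonds are new there: C6-C4 and C5-N7 form. No bond is lost entirely. C4-N7 drops to a single bond, the triple bond at N8 appears as a double bond to C6, and the formal charges are gone. In each member C4 carries a methylene carbon, on both sides, and the changed group sits on that methylene. It therefore stands further off, one carbon removed from C4, and none of its own atoms is among those whose bonds change.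

Both reaction energies are defined alike: the difference between the separate, relaxed molecules of the two sides, with the left-hand side subtracted; reaction energies are ranked with their signs, the more negative being the lower, and not ranked at 1.0 kcal/mol or less apart; the four numbers rest on the structures optimised at B3LYP-D3(BJ)/def2-SVP; the four reaction energies are electronic energies, computed for the gas phase.

At B3LYP-D3(BJ)/def2-SVP, -60.3 kcal/mol is computed as the reaction energy of the cyanomethyl member, -61.6 kcal/mol as that of the trifluoromethyl member; the difference comes to 1.3 kcal/mol, and the lower value belongs to the trifluoromethyl member.

For the reaction energy at B3LYP-D3(BJ)/def2-TZVP the calculation returns -55.5 kcal/mol for the cyanomethyl member and -55.5 kcal/mol for the trifluoromethyl member: to the tenth the two values agree, too close to call.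

On paper, the trifluoromethyl member's reaction forwards and the cyanomethyl member's backwards add up to an exchange, whose energy is the trifluoromethyl member's reaction energy less the cyanomethyl member's.

Between B3LYP-D3(BJ)/def2-SVP and B3LYP-D3(BJ)/def2-TZVP the shifts in reaction energy are +4.8 kcal/mol for the cyanomethyl member, +6.1 kcal/mol for the trifluoromethyl member: the difference goes from -1.3 kcal/mol to 0.0 kcal/mol, a change of 1.3 kcal/mol.

The count for this class covers 41 pairs built from 41 reactions: by size, reaction energies shift by 5.9 kcal/mol in the median and differences change by 0.5 kcal/mol; eight in ten differences change by no more than 0.6 kcal/mol; 35 pairs can be ranked at B3LYP-D3(BJ)/def2-SVP, and at B3LYP-D3(BJ)/def2-TZVP the ranking is unchanged in 31, reversed in none and lost, as too close, in 4; this pair was itself counted for the class.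

If a pair is a new one of this class, take the difference as it stands at B3LYP-D3(BJ)/def2-SVP and use that value at B3LYP-D3(BJ)/def2-TZVP: eight pairs out of ten stay within 0.6 kcal/mol; of the 35 ranked pairs the ranking survives in 31; a difference changes by 0.5 kcal/mol in the median, a reaction energy on its own shifts by 5.9 kcal/mol: at least twice as much; the accuracy of either level is not what these counts test.

Carried over unchanged, this pair's difference would be off by 1.3 kcal/mol, outside the 0.6 kcal/mol allowed; at B3LYP-D3(BJ)/def2-SVP the lower reaction energy belongs to the trifluoromethyl member; at B3LYP-D3(BJ)/def2-TZVP the call is too close.

How often such an estimate holds was counted on some computed cases of the class; for further cases it may hold less often.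

On the same geometries the more reliable ωB97M-V/def2-TZVP gives reaction energies of -66.0 kcal/mol for the trifluoromethyl member and -65.9 kcal/mol for the cyanomethyl member.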